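`c1cc([C@@H:5]([CH:6]=[CH2:1])[O:2][C:3]#[N:8])ccn1`

The ring in which the bonds change has six atoms, C1, C6, C5, O2, C3 and N8, and the link from N8 back to C1 closes it. The starting material is `C=C[C@@H](OC#N)c1ccncc1`, or with its atoms labelled, `c1cc([C@@H:5]([CH:6]=[CH2:1])[O:2][C:3]#[N:8])ccn1`. Looking at the drawing the way I look at any substrate, C5 is the busy carbon. It carries one hydrogen, the pyridine ring, a vinyl group and the oxygen O2, so it is a stereocentre. The pyridine ring is attached through the carbon opposite its nitrogen, and that nitrogen stays outside the reacting ring. The vinyl group is C6 and C1, with C1 as the terminal methylene carbon. O2 leads on to C3, and C3 is triply bonded to N8, a bare nitrogen at the end of the chain.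

Now the step itself. N8-C1 forms, which puts the nitrogen end of the chain on the methylene carbon. In the same step O2-C5 breaks, and the oxygen leaves the carbon that bears the pyridine ring. Around the ring the other bonds change their order: C3-O2 rises to a double bond, N8-C3 drops to a double bond, C5-C6 rises to a double bond, and C6-C1 drops to a single bond. Nothing is added and nothing is lost, so the product is an isomer of the starting material.

That product is `O=C=NC/C=C\c1ccncc1`, labelled `c1cc(/[CH:5]=[CH:6]\[CH2:1][N:8]=[C:3]=[O:2])ccn1`. The pyridine ring stays on C5, which now carries one hydrogen and is an alkene carbon, so the stereocentre is gone. The new alkene is drawn in the (Z) form, with the pyridine ring on C5 and the methylene carbon C1 on C6. C1 keeps its two hydrogens and now holds N8 of an isocyanate group, with N8, C3 and O2 in a row and O2 at the end.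

48 reactions that we have computed ourselves make up a card of this reaction's class: each, as drawn, a [3,3]-sigmatropic rearrangement of an allylic cyanate or thiocyanate to an isocyanate or isothiocyanate, each with a path that joins its two ends; all of them are computed here along the path that forms the new stereogenic double bond in the (Z) form, and start from an allyl cyanate or allyl thiocyanate. Energies are electronic energies at ωB97M-V/def2-TZVP//B3LYP-D3(BJ)/def2-SVP in the gas phase; a barrier counts from the minimum at the reactant end of the path. The card's median barrier is 17.6 kcal/mol, and eight of ten of its barriers lie between 14.2 kcal/mol and 19.8 kcal/mol. How far such an estimate carries, the members show: left out in turn and given the median of the others, they are missed by 2.0 kcal/mol on the mean; for 67% of them the estimate lies within two kcal/mol. For this reaction the estimate, the median of the other members, is 17.6 kcal/mol. Computed for this reaction itself, the barrier is 18.2 kcal/mol. That lies inside the span of the card's middle eight tenths. The estimate is 0.6 kcal/mol too low; this miss is smaller than the card's mean error, 2.0 kcal/mol. At the saddle point, for N8-C1 eight of ten of the card's reactions have 2.40 Å to 2.65 Å, the card estimates 2.56 Å, and the calculation gives 2.53 Å; for O2-C5 eight of ten of the card's reactions have 1.97 Å to 2.13 Å, the card estimates 2.05 Å, and the calculation gives 2.03 Å. By how far its bonds have changed, this is an early transition state.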